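`[CH:3]#[N+:6][CH2-:2].COC[C:1]#[CH:5]>>COC[C:1]1=[CH:5][CH2:2][N:6]=[CH:3]1`

`[CH:3]#[N+:6][CH2-:2].c1cncc([C:1]#[CH:5])c1>>c1cncc([C:1]2=[CH:5][CH2:2][N:6]=[CH:3]2)c1`

One class holds both reactions shown: taken from left to right as drawn, either one is a 1,3-dipolar cycloaddition of a nitrile ylide to an alkyne.

The methoxymethyl member and the 3-pyridyl member differ in one group, the substituent on C1 of the alkyne. The left-hand side of each reaction holds two molecules. One is the same nitrile ylide in both members, `[CH:3]#[N+:6][CH2-:2]`: its chain runs C3, N6, C2, with a carbon-nitrogen triple bond, a positive formal charge on N6 and a negative formal charge on the methylene carbon C2. The other is the terminal alkyne, `COC[C:1]#[CH:5]` in the methoxymethyl member and `c1cncc([C:1]#[CH:5])c1` in the 3-pyridyl member, with hydrogen on C5. The right-hand side of each reaction is one uncharged molecule with a five-membered ring of one nitrogen and four carbons, `COC[C:1]1=[CH:5][CH2:2][N:6]=[CH:3]1` and `c1cncc([C:1]2=[CH:5][CH2:2][N:6]=[CH:3]2)c1`. The ring order is C1, C5, C2, N6, C3. Two new bonds stand on the right-hand side, C3-C1 and C2-C5. C1-C5 is triple on the left-hand side and double on the right-hand side, and the carbon-nitrogen triple bond of the ylide is a double bond in the ring. In both members, and on both sides, the changed group stands directly on C1, an atom whose bonds change. The methoxymethyl group is attached through its methylene carbon, the 3-pyridyl group through a carbon of its pyridine ring that is separated from the ring nitrogen by one carbon.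

Reactants and products keep the structures optimised at B3LYP-D3(BJ)/def2-SVP, at whichever level their energy is computed; for both members the reaction energy is taken between the separate, relaxed molecules of the two sides, right-hand side less left-hand side; gas phase and electronic energy are common to the four reaction energies; lower means further towards the negative; at 1.0 kcal/mol or less apart, two reaction energies are too close to call.

The reaction energies at B3LYP-D3(BJ)/def2-SVP are -93.7 kcal/mol (the methoxymethyl member) and -91.9 kcal/mol (the 3-pyridyl member); the difference comes to 1.8 kcal/mol, and the lower value belongs to the methoxymethyl member.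

At ωB97M-V/def2-TZVP the methoxymethyl member shows a reaction energy of -96.3 kcal/mol, the 3-pyridyl member one of -94.9 kcal/mol; the difference comes to 1.4 kcal/mol, and the lower value belongs to the methoxymethyl member.

The difference, the 3-pyridyl member's reaction energy less the methoxymethyl member's, is itself a reaction energy: that of a formal exchange, the 3-pyridyl member's reaction run forwards and the methoxymethyl member's run backwards.

From B3LYP-D3(BJ)/def2-SVP to ωB97M-V/def2-TZVP, -2.6 kcal/mol is the shift of the methoxymethyl member's reaction energy and -3.0 kcal/mol that of the 3-pyridyl member's; the difference between the two changes by 0.4 kcal/mol, from +1.8 kcal/mol to +1.4 kcal/mol.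

The count for this class covers 330 pairs built from 305 reactions: a pair's difference changes by a median of 0.4 kcal/mol, against 2.9 kcal/mol for a reaction energy alone, both as sizes; in eight pairs out of ten the change is 0.7 kcal/mol or less; ranking is possible at B3LYP-D3(BJ)/def2-SVP for 193 pairs: at ωB97M-V/def2-TZVP the ranking comes out the same in 174, opposite in none, too close to call in 19; this pair is one of the pairs counted for the class.

In the case of one more pair from this class, estimate the difference at ωB97M-V/def2-TZVP by the one at B3LYP-D3(BJ)/def2-SVP; eight times out of ten the two lie within 0.7 kcal/mol; of the 193 ranked pairs the ranking survives in 174; single reaction energies are shifted at least twice as much, 2.9 kcal/mol against 0.4 kcal/mol in the median; agreement between the two settings is counted; the accuracy of either level is a separate matter.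

This pair's own difference changes by 0.4 kcal/mol between the two settings, within the rule's 0.7 kcal/mol; the ranking is the same both times: the methoxymethyl member lies lower at B3LYP-D3(BJ)/def2-SVP and at ωB97M-V/def2-TZVP.

How often such an estimate holds was counted on some computed cases of the class; for further cases it may hold less often.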